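Question: for the loss of dihydrogen from `C[C@H]1CN1C`, how high is the barrier, how long are the changing bonds at the saddle point, and what does the transition state look like?

The forecaster could see the drawn structures, the list of bonds that change, and the method to be used; no computed number was available to it. The labelled reaction is `C[C@H:8]1C[N:6]1[CH3:5]>>C[C:8]1=[N+:6]([CH2-:5])C1.[H][H]`. In the reactant `C[C@H:8]1C[N:6]1[CH3:5]`, H5 sits on the methyl carbon C5 attached to N6, and H8 sits on the ring carbon C8, which also bears a methyl group. The ring of the reactant has three members. Between reactant and products C5-H5 breaks, C8-H8 breaks, and H8-H5 forms. The heavy-atom product `C[C:8]1=[N+:6]([CH2-:5])C1` is drawn with a negative formal charge on C5, a positive one on N6, and C8-N6 rises to a double bond inside the small ring. At the saddle point the reacting atoms form a ring of five atoms.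

The forecaster reasoned that the product is costly on every count. It thought that charges of opposite sign without a surrounding medium would be expensive, that a double bond inside the small ring would be expensive as well, and that the carbanion would have only the neighbouring cationic nitrogen for support. The forecaster argued that the methyl group on C8 and the nitrogen lone pair would help somewhat, but that they could not pay for two carbon-hydrogen bonds traded against one bond between the hydrogens. The forecaster concluded that the barrier should be very high. It inferred that a transition state before such a product should look like that product. The forecaster pictured C5-H5 as stretched well beyond its normal length there, and it expected H8-H5 to stand only slightly above the length in a dihydrogen molecule.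

Bond orders (Wiberg, IAO basis) and IAO charges are ours, at B3LYP-D3(BJ)/def2-SVP on the geometries of the data set of Grambow, Pattanaik and Green, as is any energy named at that level. The saddle point and the energies at ωB97X-D3/def2-TZVP are that set's own: electronic energies in the gas phase, each side as the set optimised it, the molecules of a side together as one complex. The set checked that the motion of the imaginary mode fits the bonds that change, and it reports no path followed down from the saddle point.

Geometry comes before energy. The optimised reactant has C5-H5 at 1.09 Å in the reactant, and the saddle point has C5-H5 at 1.88 Å at the transition state. On this breaking bond, the forecast of 1.48 Å for C5-H5 came out 0.40 Å too short. The other carbon-hydrogen bond is found with C8-H8 at 1.72 Å. Between the two hydrogens the computed structure shows H8-H5 at 0.86 Å, against H8-H5 at 0.75 Å in the products' complex. The blind forecast of 0.98 Å for H8-H5 at the transition state came out 0.12 Å too long, which counts as a hit.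

Now the energies. The calculation gives a reaction energy that comes to 78.1 kcal/mol. For the way back there is a reverse barrier of 12.7 kcal/mol above the products' complex. In the forward direction the data set has a barrier above the reactant that comes to 90.8 kcal/mol. Regarding that height, the blind forecast of 104.0 kcal/mol for the barrier came out 13.2 kcal/mol too high.

What remains is the look of the transition state, read from the bond orders. In shares of change, H8-H5 has made 70% of its change in bond order at the transition state, C5-H5 has made 75% of its change in bond order, and C8-H8 has made 73% of its change in bond order. On average the three forming and breaking bonds stand at 73% of their change in bond order. As to its position, the blind forecast that the transition state would be late holds: the transition state is late.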